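Look first at what sits on the reacting atoms. In the azide `C=CC[N:6]=[N+:5]=[N-:3]` the allyl group hangs on N6, while N3 at the other end carries nothing. In the alkyne `C[C:2]#[C:8]Br` C2 bears a methyl group and C8 bears the bromine. N6-C8 forms and N3-C2 forms, and the reacting atoms make a ring of five atoms at the transition state. The product is `C=CCn1nnc(C)c1Br`.

What would you expect from the drawing alone? The forecaster reasoned that the allyl group would act as a plain alkyl substituent on the dipole. It thought an alkyne substituted at both ends should react more slowly than a terminal one. The forecaster argued that bromine would polarise the alkyne toward C2 and that this end should pair with N3, so that the barrier would come out a little below that of a dialkyl alkyne. For the reaction energy it expected a large release, since a triple bond would be traded for two new single bonds in a stabilised ring.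

Now you need an energy, and with it a convention: what follows is electronic energy at ωB97M-V/def2-TZVP on geometries from B3LYP-D3(BJ)/def2-SVP in the gas phase wherever nothing else is named, with each barrier counted from the separated molecules. For this saddle point the calculation gives a 20.2 kcal/mol barrier in electronic energy above the separated molecules at ωB97M-V/def2-TZVP//B3LYP-D3(BJ)/def2-SVP in the gas phase. On the height of the climb, the blind forecast of 24.0 kcal/mol for the barrier in electronic energy above the separated molecules at ωB97M-V/def2-TZVP//B3LYP-D3(BJ)/def2-SVP in the gas phase was 3.8 kcal/mol too high. Across the whole step stands a reaction energy in electronic energy between the separate, relaxed molecules of the two sides at ωB97M-V/def2-TZVP//B3LYP-D3(BJ)/def2-SVP in the gas phase that comes to -77.4 kcal/mol. The blind forecast of -58.0 kcal/mol for the reaction energy in electronic energy between the separate, relaxed molecules of the two sides at ωB97M-V/def2-TZVP//B3LYP-D3(BJ)/def2-SVP in the gas phase was 19.4 kcal/mol too high.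

Which other numbers belong to the same saddle point? Start with the kind of energy. Adding the vibrational ground level, going from electronic energy to electronic energy with zero-point energy at B3LYP-D3(BJ)/def2-SVP in the gas phase moves the barrier, counted from the separated molecules, by 0.7 kcal/mol, which counts as about the same. One rung on, going from electronic energy to enthalpy at B3LYP-D3(BJ)/def2-SVP in the gas phase moves the barrier, counted from the separated molecules, by 0.2 kcal/mol, which counts as about the same. The free energy of activation is the difference in free energy between the transition state and the chosen starting point, thermal and entropic terms included. Quoted that way, you have a 33.1 kcal/mol barrier in free energy (low modes after Grimme, 1 atm) above the separated molecules at ωB97M-V/def2-TZVP//B3LYP-D3(BJ)/def2-SVP in the gas phase. Change the standard state and you read a 31.2 kcal/mol barrier in free energy (low modes after Grimme, 1 M) above the separated molecules at ωB97M-V/def2-TZVP//B3LYP-D3(BJ)/def2-SVP in the gas phase.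

And from where do you count? The two partners can also meet in a complex, and from that zero the calculation finds a 23.4 kcal/mol barrier in electronic energy above the complex of the two partners at ωB97M-V/def2-TZVP//B3LYP-D3(BJ)/def2-SVP in the gas phase.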